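`C=C[C:9]#[N+:8][O-:4].CC/[CH:2]=[CH:1]/[N+](=O)[O-]>>C=C[C:9]1=[N:8][O:4][C@@H:2](CC)[C@@H:1]1[N+](=O)[O-]`

`C=C[C:9]#[N+:8][O-:4].O=[N+]([O-])/[CH:1]=[CH:2]/C(F)(F)F>>C=C[C:9]1=[N:8][O:4][C@@H:2](C(F)(F)F)[C@@H:1]1[N+](=O)[O-]`

One class holds both reactions shown: taken from left to right as drawn, either one is a 1,3-dipolar cycloaddition of a nitrile oxide to an alkene.

One group is swapped between the two drawings: the ethyl group of the ethyl member is a trifluoromethyl group in the trifluoromethyl member. Each left-hand side holds two molecules. One is the same in both members, a nitrile oxide with a vinyl group on C9, its chain running C9, N8, O4, with a positive charge on N8 and a negative charge on O4. The other is an alkene with a nitro group on C1 and the swapped group on C2. Each right-hand side holds one molecule, with a five-membered ring of C9, N8, O4, C2 and C1. In both members C9-C1 forms and O4-C2 forms, and these two new bonds close the ring. C1-C2 drops to a single bond, and C9-N8 drops from a triple to a double bond. The formal charges on N8 and O4 are gone on the right-hand side. No bond breaks outright. The swapped group sits directly on C2 on both sides, so it stands on an atom whose bonds change: at one end of the alkene on the left, and on the ring carbon bonded to O4 on the right.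

A reaction energy is, for both members, the difference between the separate, relaxed molecules of the two sides, left-hand side subtracted from right-hand side; the four numbers rest on the structures optimised at B3LYP-D3(BJ)/def2-SVP, on which the harmonic frequencies are computed at the same level; what is compared throughout is the reaction energy at B3LYP-D3(BJ)/def2-SVP in the gas phase; two reaction energies within 1.0 kcal/mol of each other are too close to call; otherwise the more negative one is named as the lower; each free energy is that of ideal gases at 1 atm and 298.15 K; where two molecules become one, the free motion of two is traded for vibration in one, and the entropy so lost puts the reaction energy in free energy above the electronic one.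

In electronic energy the ethyl member shows a reaction energy of -43.5 kcal/mol, the trifluoromethyl member one of -45.4 kcal/mol; the two differ by 1.9 kcal/mol, with the trifluoromethyl member the lower.

For the reaction energy in free energy the calculation returns -25.6 kcal/mol for the ethyl member and -27.1 kcal/mol for the trifluoromethyl member: a difference of 1.5 kcal/mol, and the trifluoromethyl member lies lower.

Run the trifluoromethyl member's reaction forwards and the ethyl member's backwards, on paper: the energy of that exchange is the trifluoromethyl member's reaction energy less the ethyl member's.

The ethyl member's reaction energy shifts by +17.9 kcal/mol between electronic energy and free energy; the trifluoromethyl member's shifts by +18.3 kcal/mol; the difference between the two changes by 0.4 kcal/mol, from -1.9 kcal/mol to -1.5 kcal/mol.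

For 865 pairs from 961 reactions of the class, the median shift of a reaction energy is 17.2 kcal/mol in size, the median change of a difference 0.5 kcal/mol; eight in ten differences change by 1.0 kcal/mol or less; of 624 pairs with a lower member in electronic energy, that member is still the lower in free energy in 553, the other one in none, and the call is too close in 71; this pair is part of that count.

For one more pair from the class, the difference in electronic energy is kept as the estimate in free energy, with 1.0 kcal/mol either way covering eight cases out of ten; the ranking is kept in 553 of 624 ranked pairs; single reaction energies are shifted at least twice as much, 17.2 kcal/mol against 0.5 kcal/mol in the median; the counts compare one setting with the other and give no verdict on the harmonic treatment.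

This pair: a change of 0.4 kcal/mol in the difference, within the 1.0 kcal/mol that covers eight pairs in ten; in electronic energy as in free energy, the lower reaction energy belongs to the trifluoromethyl member.

How often such an estimate holds was counted on some computed cases of the class; for further cases it may hold less often.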